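`CS[C:6](=[S:5])[O:8][C@H:4](C=O)[CH2:7]C(F)(F)F`

Look at what sits on the reacting atoms, as drawn. C4 carries the formyl group and O8, and O8 is bonded to C6, which also holds the thione sulfur S5 and a methylsulfanyl group. Next to C4 stands C7, which carries the trifluoromethyl group, H7 and one further hydrogen. Here is the step:

`CS[C:6](=[S:5])[O:8][C@H:4](C=O)[CH2:7]C(F)(F)F>>CS[C:6]([SH:5])=[O:8].O=C/[CH:4]=[CH:7]\C(F)(F)F`

As drawn, from left to right, this step is a Chugaev elimination.

What has to change? H7 has to pass from C7 to S5: the H7-S5 bond forms and the H7-C7 bond breaks. The C4-O8 bond breaks as well. C7-C4 rises to a double bond, O8-C6 rises to a double bond, and C6-S5 drops to a single bond. The methylsulfanyl group stays on C6, the formyl group on C4 and the trifluoromethyl group on C7, and the right side holds two separate molecules.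

What does the saddle point look like? There the reacting atoms form a ring of six atoms: H7, S5, C6, O8, C4 and C7. The formyl group's C=O lies s-trans to the forming C7-C4 double bond. That saddle point and the minima on both sides were optimised at B3LYP-D3(BJ)/def2-SVP, and each other level you meet is a single point on those geometries.

Two questions stand open. What happens to the barrier when you change the basis set, and what happens when you change the functional? And how high is the barrier at each level?

One convention to fix: here the level is B3LYP-D3(BJ)/def2-SVP in the gas phase, energies are told in electronic energy and a barrier is measured from the reactant at its lowest located minimum, save where something else is named.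

Take the shifts in turn. Begin by changing the basis set alone. Set against B3LYP-D3(BJ)/def2-SVP, B3LYP-D3(BJ)/6-31G(d)//B3LYP-D3(BJ)/def2-SVP moves the barrier, counted from the reactant at its lowest located minimum, by 0.2 kcal/mol: the two values count as about the same; both barriers are in electronic energy in the gas phase. Now keep the basis set of the geometry's own level and change the functional. Set against B3LYP-D3(BJ)/def2-SVP, PBE0-D3(BJ)/def2-SVP//B3LYP-D3(BJ)/def2-SVP raises the barrier, counted from the reactant at its lowest located minimum, by 3.0 kcal/mol; both barriers are in electronic energy in the gas phase.

With the shifts in hand, how high is the barrier itself? Start at the geometry's own level and keep the same order. Level after level on the same structures (the saddle point and the minima on both sides, from B3LYP-D3(BJ)/def2-SVP), the barrier in electronic energy above the reactant at its lowest located minimum in the gas phase reads 40.6 kcal/mol at B3LYP-D3(BJ)/def2-SVP, 40.8 kcal/mol at B3LYP-D3(BJ)/6-31G(d) and 43.6 kcal/mol at PBE0-D3(BJ)/def2-SVP.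

Now set the reactant beside its two products. The calculation gives a reaction energy that comes to 18.4 kcal/mol in electronic energy between the separate, relaxed molecules of the two sides at B3LYP-D3(BJ)/def2-SVP in the gas phase. Then, in the same order of levels, comes a reaction energy that comes to 19.8 kcal/mol in electronic energy between the separate, relaxed molecules of the two sides at B3LYP-D3(BJ)/6-31G(d)//B3LYP-D3(BJ)/def2-SVP in the gas phase. The last entry is a reaction energy that comes to 22.5 kcal/mol in electronic energy between the separate, relaxed molecules of the two sides at PBE0-D3(BJ)/def2-SVP//B3LYP-D3(BJ)/def2-SVP in the gas phase.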